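I start with what sits on the reacting atoms. The diene is `Cl[C:5]1=[CH:2][CH:3]=[CH:9]C1`, a five-membered ring. C5 carries the chlorine. C2, C3 and C9 each carry a hydrogen. A ring methylene joins C9 back to C5. The partner is `O=C1C=CC(=O)[CH:7]=[C:6]1F`, a six-membered ring with two carbonyl groups. C6 carries the fluorine and C7 a hydrogen. Each of them sits next to a carbonyl carbon.

Now the bonds. C5-C6 forms. C9-C7 forms. C5-C2 drops to a single bond, and C3-C9 drops to a single bond too. C2-C3 rises to a double bond. C6-C7 drops to a single bond. The reacting atoms make a ring of six atoms at the transition state, and the approach is endo. The product is `O=C1C=CC(=O)[C@:6]2(F)[C@H:7]1[C@@H:9]1[CH:3]=[CH:2][C@@:5]2(Cl)C1`. In it the chlorine on C5 and the fluorine on C6 stand on neighbouring carbons, neither of which keeps a hydrogen.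

What would one expect for the energies from the drawing alone? The forecaster reasoned that the fluorine pulls electron density out of the quinone and should help the addition. It reasoned that the two halogens meet at one of the forming bonds, and that this should push the barrier up. The chlorine was also expected to damp the donor character of the diene. The forecaster concluded that the barrier should lie above that of the unsubstituted pair. For the reaction energy, the forecaster argued that two sigma bonds replace two pi bonds and that the diene is already locked in its reactive shape. It therefore expected a clear release of energy, which the adjacent halogens should trim somewhat.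

I need a convention before any energy: unless something else is named, an energy here is an electronic energy at ωB97M-V/def2-TZVP on geometries from B3LYP-D3(BJ)/def2-SVP in the gas phase, and a barrier is counted from the separated molecules. With that fixed, the saddle point stands at an 11.4 kcal/mol barrier in electronic energy above the separated molecules at ωB97M-V/def2-TZVP//B3LYP-D3(BJ)/def2-SVP in the gas phase. On the height of the climb, the blind forecast of 16.0 kcal/mol for the barrier in electronic energy above the separated molecules at ωB97M-V/def2-TZVP//B3LYP-D3(BJ)/def2-SVP in the gas phase came out 4.6 kcal/mol too high. The product side comes out as a -26.9 kcal/mol reaction energy in electronic energy between the separate, relaxed molecules of the two sides at ωB97M-V/def2-TZVP//B3LYP-D3(BJ)/def2-SVP in the gas phase. The blind forecast of -26.0 kcal/mol for the reaction energy in electronic energy between the separate, relaxed molecules of the two sides at ωB97M-V/def2-TZVP//B3LYP-D3(BJ)/def2-SVP in the gas phase came out 0.9 kcal/mol too high, which counts as a hit.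

That is one quotation of the barrier. I hold the geometries and change the level: keeping the structures of the saddle point and of the minima on both sides as B3LYP-D3(BJ)/def2-SVP gave them, the barrier in electronic energy above the separated molecules in the gas phase is 5.8 kcal/mol at B3LYP-D3(BJ)/def2-SVP, 11.6 kcal/mol at M06-2X/def2-TZVP, 6.8 kcal/mol at PBE0-D3(BJ)/def2-TZVP, 11.7 kcal/mol at ωB97X-D/6-311+G(d,p) and 11.4 kcal/mol at ωB97M-V/def2-TZVP. Each shift can be counted against the geometry's own level. For one hybrid, in electronic energy in the gas phase, the change from B3LYP-D3(BJ)/def2-SVP to PBE0-D3(BJ)/def2-TZVP//B3LYP-D3(BJ)/def2-SVP raises the barrier, counted from the separated molecules, by 1.1 kcal/mol. Next, in electronic energy in the gas phase, the change from B3LYP-D3(BJ)/def2-SVP to M06-2X/def2-TZVP//B3LYP-D3(BJ)/def2-SVP raises the barrier, counted from the separated molecules, by 5.9 kcal/mol. Likewise, in electronic energy in the gas phase, the change from B3LYP-D3(BJ)/def2-SVP to ωB97X-D/6-311+G(d,p)//B3LYP-D3(BJ)/def2-SVP raises the barrier, counted from the separated molecules, by 5.9 kcal/mol.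

The medium comes at the end. For toluene, going from the gas phase to a conductor-like polarizable continuum model of toluene at B3LYP-D3(BJ)/def2-SVP, in electronic energy, moves the barrier, counted from the separated molecules, by 0.9 kcal/mol, which counts as about the same. For acetonitrile in the same kind of model, going from the gas phase to a conductor-like polarizable continuum model of acetonitrile at B3LYP-D3(BJ)/def2-SVP, in electronic energy, lowers the barrier, counted from the separated molecules, by 1.8 kcal/mol. With the other model of acetonitrile, going from the gas phase to the SMD (solvation model based on density) continuum model of acetonitrile at B3LYP-D3(BJ)/def2-SVP, in electronic energy, moves the barrier, counted from the separated molecules, by 0.3 kcal/mol, which counts as about the same.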